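Every bond stays where it is on both sides of the step, and start and end are drawn alike. The step, each time, is a rotation around the carbon-nitrogen bond of a tertiary amide. You have `[N:4]([C:5]([c:3]1[cH:1]cccc1)=[O:6])([CH2:7]CC)[c:2]1cc(C)cc(C)n1`, case A, and `C[C@H](C(C)(C)C)[NH:14]c1[c:15](c(=O)c1=O)[N:8]([CH2:9][c:10]1[cH:13]cc(cc1)C#N)[C:16](=[O:12])[CH2:17][CH2:11]C`, case B, in front of you. The energies and structures were computed with a neural network potential, OrbMol v2. Look first at the nitrogen of each axis. N4 carries the carbonyl carbon C5, the ring carbon C2 and the methylene carbon C7, while N8 carries the carbonyl carbon C16, the ring carbon C15 and the methylene carbon C9. That arrangement is shared by both. The differences begin one bond out. C5 bears a benzene ring through C3, whereas C16 bears a propyl chain through C17. C2 belongs to a pyridine ring with methyl groups, and C15 belongs to a squaramide ring. C7 starts a propyl chain, whereas C9 leads through C10 to a benzene ring with a cyano group. Only case B has H14, which sits on a nitrogen attached to the ring carbon next to C15.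

Start with case A. The zero is the starting minimum, with gas-phase electronic energy. Begin your reading with a barrier of 9.8 kcal/mol for case A. Each barrier comes from one starting conformer only. The second minimum of case A sits 2.5 kcal/mol above the first, which leaves a return barrier of case A of 7.3 kcal/mol. Which group holds the carbonyl side? The side of O6 of case A is held by C7 at the outset and by C2 at the finish. At the top both groups on N4 of case A lean toward O6, one on each face of the carbonyl plane. What does the axis do? C5-N4 of case A goes from 1.38 Å at the outset to 1.43 Å at the top and to 1.38 Å at the finish. At the top the angle sum at N4 of case A comes to about 355°; it is 359° at the outset and 357° at the finish. A turn about C5-C3 of case A comes with the motion: the departure from flat about C5-C3 of case A goes from about 40° at the outset to about 5° at the top and to about 55° at the finish. N4-C2 of case A turns as well on the way. OrbMol v2 mimics ωB97M-V/def2-TZVPD.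

Now turn the page, and you read a barrier of 16.8 kcal/mol for case B and 10.9 kcal/mol for the reverse step of case B. Counted from the start, the final form of case B is 5.9 kcal/mol higher. C15 and C9 of case B trade places: C15 is on the side of O12 at the outset, C9 at the finish. At the top C15 and C9 of case B straddle the carbonyl plane and lean toward O12. And the axis? At the outset C16-N8 of case B is 1.38 Å, at the top 1.45 Å, at the finish 1.39 Å. The angle sum at N8 of case B reads about 355° at the top, against 360° at the outset and 360° at the finish. What about H14? The contact H14···O12 of case B is 1.9 Å at the outset, 2.5 Å at the top and 4.0 Å at the finish. The group joined through C17-C16 of case B turns as well: the torsion angle C11-C17-C16-O12 of case B is about -15° at the outset, -5° at the top and about 50° at the finish. C9-C10 of case B turns as well on the way: at the outset the torsion N8-C9-C10-C13 of case B is about -140°, at the top -92°, at the finish about -105°. Each molecule has one computed transition state here, and more may exist. Set the barriers side by side: which one stands taller? Case B has the higher barrier, 7.0 kcal/mol above that of case A. Read that gap with the whole drawings before you, rings and chains included. These molecules differ in more than the groups beside the axis.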